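`O=CC[C:6](CC=O)=[O+:1][O-:5].C[OH:3]`

Which bonds have to be made and which broken among C6, O3, O5 and H3? You can read them off the step as drawn: `O=CC[C:6](CC=O)=[O+:1][O-:5].C[OH:3]>>C[O:3][C:6](CC=O)(CC=O)[O:1][OH:5]`. The step drawn here, read from left to right, is an addition of the O-H bond of a single water or alcohol molecule across a carbonyl oxide, computed in the gas phase.

Take the bonds in turn. C6-O3 forms, O5-H3 forms, and O3-H3 breaks; C6-O1 drops to a single bond. What are you looking at on the left? One molecule is the carbonyl oxide `O=CC[C:6](CC=O)=[O+:1][O-:5]`. Its C6 has a double bond to O1, O1 bears a positive formal charge, and O5, joined to O1, bears a negative one. Each of the other two positions on C6 holds a methylene group that ends in an aldehyde group. The partner is methanol, `C[OH:3]`, in which O3 carries a methyl group and H3. And what stands on the right? You find one molecule, `C[O:3][C:6](CC=O)(CC=O)[O:1][OH:5]`, with no formal charges. Its C6 has four single bonds, to O3, to O1 and to the two methylene carbons. O3 is now the oxygen of a methoxy group on C6. Where has H3 gone? It passes from O3 to O5, and O1, O5 and H3 make up a hydroperoxide group on C6.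

The energies are electronic, in the gas phase; a reaction energy is the difference between the separate, relaxed molecules of the two sides; one set of geometries, optimised at B3LYP-D3(BJ)/def2-SVP, serves both levels. For this step the calculation gives a reaction energy of -40.1 kcal/mol at B3LYP/def2-SVP and of -45.5 kcal/mol at B3LYP-D3(BJ)/def2-SVP; the shift is -5.4 kcal/mol. Over 95 counted steps of this class, the shift has a median of -4.5 kcal/mol, eight of ten from -6.9 kcal/mol to -2.8 kcal/mol; among those counted, this step lies inside that span. For a further step in this class, the class's rule gives that step's reaction energy at B3LYP-D3(BJ)/def2-SVP as the one at B3LYP/def2-SVP less 4.5 kcal/mol, allowing 2.4 kcal/mol, as far as that span reaches from the median; it is the shift's spread that the margin measures: how near either level comes to the true value is another matter. For this step the rule yields -40.1 kcal/mol less 4.5 kcal/mol, that is -44.6 kcal/mol; the value computed at B3LYP-D3(BJ)/def2-SVP is -45.5 kcal/mol; the difference, 0.9 kcal/mol, is inside the margin.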